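I start with the ring in which the bonds change, and I put the step in front of me: `C[N-:6][N+:2]#[C:4]c1ccc(Cl)cc1.C[N:3]=[CH2:9]>>C[N:6]1[N:2]=[C:4](c2ccc(Cl)cc2)[N:3](C)[CH2:9]1`. Five atoms make that ring: N6, N2, C4, N3 and C9. The step drawn here, read from left to right, is a 1,3-dipolar cycloaddition of a nitrile imine to an imine. Partner A is `C[N-:6][N+:2]#[C:4]c1ccc(Cl)cc1`, which bears N2, C4 and N6, and partner B is `[CH2:9]=[N:3]C`, which bears N3 and C9.

I read the groups next. C4 carries the chlorophenyl group. N6 and N3 each carry a methyl group. C9 is a methylene end. N2 bears the formal plus charge and N6 the formal minus charge. Two bonds have to form: C4-N3 and N6-C9. N3-C9 drops to a single bond. In the product, C4-N2 is drawn as a double bond.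

Four questions stay open. How do the two new bonds grow along the path? Where does the saddle point lie? Which partner gives electrons? What does the climb cost?

I take the geometry now. The optimised structure has lengths of 2.16 Å for C4-N3 and 2.50 Å for N6-C9 at the transition state, and it has a single imaginary frequency of 266i cm-1. As for the sequence, along the path N6-C9 lags behind C4-N3. The path runs in two stages through a single transition state, with no minimum between them.

How far has each bond come? I fix the terms: by bond order is meant the Wiberg bond order in the IAO basis, by charge the IAO charge, at B3LYP-D3(BJ)/def2-SVP. The new bonds show a bond order of 0.25 for C4-N3 at the transition state and a bond order of 0.16 for N6-C9. On the old side, I read a bond order of 2.02 for C4-N2 and a bond order of 1.78 for N3-C9. On average the two forming bonds stand at 19% of their change in bond order. This is an early transition state.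

Now the electrons. I compare the frontier orbitals: the gap from the HOMO of partner A to the LUMO of partner B at B3LYP-D3(BJ)/def2-SVP, 5.1 eV, is smaller than the gap from the HOMO of partner B to the LUMO of partner A at B3LYP-D3(BJ)/def2-SVP, 5.5 eV. On the terminal nitrogen I note a charge of -0.32 e on N6 at the reactant end of the path and then a charge of -0.26 e on N6 at the transition state.

Now the energy. The level is ωB97M-V/def2-TZVP//B3LYP-D3(BJ)/def2-SVP in the gas phase, the energies are given in electronic energy and a barrier is counted from the separated molecules, unless something else is named. What does bending each partner cost? The electronic distortion energy of partner A at B3LYP-D3(BJ)/def2-SVP in the gas phase, 11.0 kcal/mol, is larger than that of partner B, 1.5 kcal/mol. What happens once the bent partners meet? The calculation gives an electronic interaction energy of -14.3 kcal/mol between the two distorted partners at the transition state at B3LYP-D3(BJ)/def2-SVP in the gas phase. How high is the climb? I arrive at a 3.1 kcal/mol barrier in electronic energy above the separated molecules at ωB97M-V/def2-TZVP//B3LYP-D3(BJ)/def2-SVP in the gas phase. Where does the step end? It ends with a reaction energy that comes to -66.8 kcal/mol in electronic energy between the separate, relaxed molecules of the two sides at ωB97M-V/def2-TZVP//B3LYP-D3(BJ)/def2-SVP in the gas phase.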